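Let us start with the bonds that have to be made and broken, and to see them we write the whole step on the board: `CO/[C:6]([CH:2]=[CH2:5])=[CH:4]/[CH:3]=[C:7]=O>>CO[C:6]1=[CH:2][CH2:5][C:7](=O)[CH:3]=[CH:4]1`.

We walk along the chain by its labels. C6 carries the methoxy group and also the vinyl arm, C2 and then C5. From C6 the chain runs on through C4 and C3 to the ketene carbon C7, which carries the oxygen. The two ends of this chain are C5 and C7, and C7-C5 is the one new bond: C7-C5 forms. The ring of the drawn product has six atoms. Nothing breaks outright as drawn. Instead C2-C5 drops to a single bond, C7-C3 drops to a single bond and C4-C6 drops to a single bond. In the same step C3-C4 rises to a double bond and C6-C2 rises to a double bond.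

As drawn, from left to right, this step is a six-electron ring closure of a dienylketene to a cyclohexa-2,4-dienone.

Now, what do we have to work with? The saddle point and the minima on both sides were optimised at B3LYP-D3(BJ)/def2-SVP. We also have PBE0-D3(BJ)/def2-TZVP and B3LYP-D3(BJ)/6-31G(d), and each of these two is a single point on those same geometries. So we have three questions for the board. How high is the saddle point that closes the ring? How far does that number differ from level to level, with the geometries kept? And how much energy lies between the two sides of the arrow?

Unless something else is named, an energy here is an electronic energy at B3LYP-D3(BJ)/def2-SVP in the gas phase, and a barrier is counted from the reactant at its lowest located minimum.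

We take the shift ahead of the barriers themselves. Set against B3LYP-D3(BJ)/def2-SVP, PBE0-D3(BJ)/def2-TZVP//B3LYP-D3(BJ)/def2-SVP moves the barrier, counted from the reactant at its lowest located minimum, by 0.1 kcal/mol, which counts as about the same, both in electronic energy in the gas phase.

Now the barriers, one at a time, for the closing of the ring. The calculation starts us off with a barrier in electronic energy above the reactant at its lowest located minimum at B3LYP-D3(BJ)/def2-SVP in the gas phase that comes to 13.2 kcal/mol. The same saddle point carries a barrier in electronic energy above the reactant at its lowest located minimum at PBE0-D3(BJ)/def2-TZVP//B3LYP-D3(BJ)/def2-SVP in the gas phase that comes to 13.1 kcal/mol. And on those geometries we also write down a barrier in electronic energy above the reactant at its lowest located minimum at B3LYP-D3(BJ)/6-31G(d)//B3LYP-D3(BJ)/def2-SVP in the gas phase that comes to 12.2 kcal/mol.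

That leaves the two ends of the arrow, the open chain `C=C/C(=C\C=C=O)OC` and the ring `COC1=CCC(=O)C=C1`. Between them the calculation places a reaction energy in electronic energy between the separate, relaxed molecules of the two sides at B3LYP-D3(BJ)/def2-SVP in the gas phase that comes to -27.0 kcal/mol. The same two structures carry a reaction energy in electronic energy between the separate, relaxed molecules of the two sides at PBE0-D3(BJ)/def2-TZVP//B3LYP-D3(BJ)/def2-SVP in the gas phase that comes to -29.1 kcal/mol. And beside it on the board goes a reaction energy in electronic energy between the separate, relaxed molecules of the two sides at B3LYP-D3(BJ)/6-31G(d)//B3LYP-D3(BJ)/def2-SVP in the gas phase that comes to -28.8 kcal/mol.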